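Which bonds have to be made and broken in `CC(C)[C:6]#[N+:1][CH-:2][CH:4]=[C:9](C)[CH3:7]>>CC(C)/[CH:6]=[N:1]/[CH:2]=[CH:4]\[C:9](C)=[CH2:7]`?

As drawn, from left to right, this step is a [1,6] shift of hydrogen from a methyl group, cis to the dipole on the far carbon of the vinyl group, to the nitrile carbon of a C-vinyl nitrile ylide, giving a 2-azatriene.

The new bond is H7-C6, and the bond that breaks is H7-C7. H7 passes from C7 to C6, the two ends of a chain of six heavy atoms: C6, N1, C2, C4, C9, C7.

What sits at those two ends? C7 belongs to a methyl group on C9 and ends as a methylene end with two hydrogens. C6 starts bare of hydrogen, triply bound to N1 and carrying the isopropyl group; in the azatriene it holds H7 and the isopropyl group and is doubly bound to N1. C9 carries a second methyl group, and C2 and C4 carry one hydrogen each.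

What becomes of the bonds between them? C7-C9 rises to a double bond, C9-C4 drops to a single bond, and C4-C2 rises to a double bond.

Where do the formal charges stand? In the ylide N1 is positive and C2 negative; the azatriene carries none.

Each barrier stands above the reactant at its lowest located minimum; the barriers told here are electronic energies, all at B3LYP-D3(BJ)/def2-SVP; a solvent model enters by single points alone, on the geometries optimised in the gas phase.

This step's barrier is 13.3 kcal/mol in the gas phase and 14.0 kcal/mol in a conductor-like polarizable continuum model of toluene: the change of medium shifts the barrier by +0.7 kcal/mol.

Taking the 166 counted steps of the class together, the shifts centre on a median of +0.6 kcal/mol, with eight of ten inside +0.4 kcal/mol to +0.8 kcal/mol; this step belongs to those counted and lies within that span.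

Turning to a further step of this class, add 0.6 kcal/mol to its barrier in the gas phase to estimate the one in the conductor-like model of toluene; the margin on that is 0.2 kcal/mol (so far does the span reach from its median); such a margin leaves the continuum model's own error aside.

Carried out on this step, the rule gives 13.3 kcal/mol plus 0.6 kcal/mol, that is 13.9 kcal/mol; the calculation in the conductor-like model of toluene gives 14.0 kcal/mol; the two lie 0.1 kcal/mol apart, inside the margin; with nothing added the gap would be 0.7 kcal/mol.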